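Let us put the one change on the board: the alkene `[CH2:2]=[C:5](C)CC#N` carries a cyanomethyl group on C5, and the alkene `[CH2:2]=[C:5](C)OC` carries a methoxy group in that spot. The methyl on C5, the methylene end C2 and the partner `CC(C)/C=[S+]/[O-]` are the same in both. Here is the cyanomethyl case as drawn, `CC(C)/[CH:7]=[S+:1]/[O-:6].C[C:5](CC#N)=[CH2:2]>>CC(C)[C@@H:7]1[S:1][O:6][C@:5](C)(CC#N)[CH2:2]1`. C7-C2 forms, O6-C5 forms, and a ring of five atoms closes. The varied group sits directly on C5, an atom that gains a bond. What does this swap do to the barrier? What happens at each of the two new bonds, and what charge sits on the reacting atoms?

We fix our terms here: unless the sentence names something else, read every energy as electronic energy at ωB97M-V/def2-TZVP on geometries from B3LYP-D3(BJ)/def2-SVP in the gas phase and every barrier as measured from the separated molecules. In the calculation, from the methoxy member to the cyanomethyl member the barrier in electronic energy above the separated molecules at ωB97M-V/def2-TZVP//B3LYP-D3(BJ)/def2-SVP in the gas phase goes up by 1.2 kcal/mol, from 15.5 kcal/mol to 16.7 kcal/mol.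

Now we look at each transition state, and we need one more convention for that: charges are IAO charges and bond orders are Wiberg bond orders in the IAO basis, at B3LYP-D3(BJ)/def2-SVP. Which bond do we take up first? The group stands on C5. The next bond to ask about is O6-C5. At the two saddle points, O6-C5 at the transition state of the methoxy member, 2.60 Å, is longer than that bond at the transition state of the cyanomethyl member, 2.30 Å. C2 is the methylene end bonded to C5, and it takes the other new bond. There, C7-C2 at the transition state of the cyanomethyl member, 2.19 Å, is longer than that bond at the transition state of the methoxy member, 2.10 Å. Which new bond has come further along? At the transition state of the methoxy member, C7-C2 is further along than O6-C5. As for the place on the path, the transition state is early in both members.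

Where does the step end? The reaction energy in electronic energy between the separate, relaxed molecules of the two sides at ωB97M-V/def2-TZVP//B3LYP-D3(BJ)/def2-SVP in the gas phase for the methoxy member, -38.9 kcal/mol, and that for the cyanomethyl member, -38.8 kcal/mol, are about the same. Let us also put up the barriers on the geometry's own footing: the barrier in electronic energy above the separated molecules at B3LYP-D3(BJ)/def2-SVP in the gas phase for the methoxy member, 3.7 kcal/mol, is lower than that for the cyanomethyl member, 5.7 kcal/mol.

Now the reacting atoms, beginning with the one that bears the group. At C5, the charge on C5 at the transition state of the cyanomethyl member, 0.11 e, is more negative than that at the transition state of the methoxy member, 0.27 e. At C7, the charge on C7 at the transition state of the methoxy member, -0.26 e, and that at the transition state of the cyanomethyl member, -0.26 e, are about the same. We turn to O6, the oxygen bonding to C5: the charge on O6 at the transition state of the cyanomethyl member, -0.76 e, is more positive than that at the transition state of the methoxy member, -0.83 e. Does the charge on O6 go along with the barrier here?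

In this pair the lower barrier in electronic energy above the separated molecules at ωB97M-V/def2-TZVP//B3LYP-D3(BJ)/def2-SVP in the gas phase goes with the more negative charge on O6 at the transition state.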